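`[Pd+:2]<-1([C@H:1]([CH2:3]c2ccc(C(Nc3ccc4[nH]ccc4n3)=O)cc2F)C(=O)OC)<-[P:5](C(C)C)(CC[P:4]1(C(C)C)C(C)C)C(C)C`

Sitting at Pd2 are the phosphorus atoms P4 and P5 and the carbon C1, which carries a methyl ester and is bonded to C3, and C3 in turn bears H3 and a fluorinated benzene ring whose amide leads out to a fused pair of rings, far from the metal. The step: `[Pd+:2]<-1([C@H:1]([CH2:3]c2ccc(C(Nc3ccc4[nH]ccc4n3)=O)cc2F)C(=O)OC)<-[P:5](C(C)C)(CC[P:4]1(C(C)C)C(C)C)C(C)C>>[PdH+:2]<-1<-2(<-[CH:3](=[CH:1]2C(=O)OC)c2c(cc(C(Nc3nc4c([nH]cc4)cc3)=O)cc2)F)<-[P:5](CC[P:4]1(C(C)C)C(C)C)(C(C)C)C(C)C`

What happens here is the loss of a beta hydrogen from a cationic palladium alkyl to the metal. A note on reading the drawing: arrows mark atoms through which ligands lend electrons to the metal, and neighbouring carbons with arrows are held side-on as one unit. Both energies and geometries were computed with OrbMol v2, a neural network potential. The ligands of Pd2 at the start include bis(diisopropylphosphino)ethane. Though it is not drawn, at the start H3 and C3 are already held by Pd2, an agostic contact. The whole is a cation with one charge, treated without a counterion. This is a single step of the cycle, from a complex taken as already formed. Now the bookkeeping of the step. As drawn, Pd2-H3 forms, and C3-H3 breaks; C3 joins Pd2 as part of the bound alkene. At the end the two groups on the bound alkene stand on one side of the double bond. On Pd2, C1 lies opposite P4 at the start and the former H3 opposite P5 at the end; rearranged forms were not computed.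

The forecaster had the kind of step, the drawing and a short note on the start, and no number. It reasoned that the start was already a primed agostic cation, with the C3-H3 bond leaning into the empty site on Pd2, so that no ligand had to leave and H3 only had to slide across to an electrophilic metal, which pointed to a low barrier. It judged that the isopropyl groups of the rigid, strongly donating diphosphine crowded the plane without blocking this intramolecular shift, and that the new hydride, sitting opposite P5, would compete with that phosphine for the same metal orbital and leave the hydride-alkene form uphill of the agostic form. The alkene, with its ester on C1 and its fluoroaryl on C3, looked conjugated but electron-poor, a partner that a cationic metal would hold only moderately and feed little electron density, which also kept the product uphill. The ring fluorine and the distant amide and azaindole groups were set aside as minor electrostatic details. From an uphill step it concluded that the barrier lay only slightly above the reaction energy and that the saddle point came late, with Pd2-H3 almost a full bond, a little longer than its final value, and C3-H3 well stretched.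

Time for the calculated path, beginning with the moving atom. C3-H3 is 1.17 Å at the start and 1.76 Å in the transition structure. The guess for C3-H3 in the transition state, 1.52 Å, proved 0.24 Å too short. At the transition state Pd2-H3 is 1.57 Å, at the end 1.56 Å. The guess of 1.62 Å for Pd2-H3 in the transition state came out 0.05 Å too long. Next come the carbons. At the start Pd2-C3 is 2.33 Å, at the transition state 2.27 Å. Pd2-C1 measures 2.19 Å in the transition structure, against 2.07 Å at the start and 2.29 Å at the end. At the saddle point C1-C3 reads 1.41 Å; it is 1.51 Å at the start and 1.37 Å at the end. Then the phosphorus atoms. Pd2-P5 goes from 2.26 Å at the start to 2.35 Å at the transition state and to 2.37 Å at the end. At the start Pd2-P4 is 2.33 Å, at the saddle point 2.27 Å, at the end 2.24 Å.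

OrbMol v2 aims to copy ωB97M-V/def2-TZVPD, and a small network taught at this level on similar steps corrected the electronic energies. Now the energies. The measure is gas-phase electronic energy, from the starting minimum. The climb to the saddle point takes a barrier of 7.7 kcal/mol. One initial conformer stands behind the barrier. On the barrier the forecaster offered 6.5 kcal/mol, which is 1.2 kcal/mol too low. Counted from the start, the final form is 6.6 kcal/mol higher. The guess for end minus start, 4.5 kcal/mol, came out 2.1 kcal/mol too low. Two caveats go in my notes. One barrier of the step, forward or back, is near the error of the method. Electronic energies include no zero-point energy, while a hydrogen moves in this step.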